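The bonds to make in `C[N-:6][N+:7]#[C:4]c1ccc([N+](=O)[O-])cc1.Br[C:8]#[CH:9]>>C[n:6]1[n:7][c:4](-c2ccc([N+](=O)[O-])cc2)[c:8](Br)[cH:9]1` are C4-C8 and N6-C9. The step drawn here, read from left to right, is a 1,3-dipolar cycloaddition of a nitrile imine to an alkyne. The list of bonds to break is empty: every atom of both reactants stands in the product. The nitrile imine is a chain of three atoms, N6, N7 and C4. N6 carries a methyl group and the formal negative charge, N7 carries the formal positive charge, and a triple bond joins N7 to C4. C4 also bears a phenyl ring with a nitro group in the para position. The alkyne is a two-carbon unit: C8 carries bromine, C9 carries hydrogen, and a triple bond joins them. The two ends of the chain, C4 and N6, are the atoms that bond to the alkyne carbons: C4 bonds to the bromine-bearing C8, and N6 bonds to the hydrogen-bearing C9. Of the two ways the alkyne can add, the drawing takes the one with bromine on the carbon next to C4. The product is a pyrazole, a five-membered ring of N6, N7, C4, C8 and C9. In it the formal charges on N6 and N7 are gone, and C4-N7 and C8-C9 are ring bonds where the reactants have triple bonds. The nitrophenyl group and the bromine stand on neighbouring ring carbons, and C9, the one ring carbon with a hydrogen, stands next to the methyl-bearing N6. No structure was relaxed in a solvent model: each such model acts on the gas-phase geometries as they are; the barriers told here are electronic energies, all at B3LYP-D3(BJ)/def2-SVP; every barrier is taken from the separated molecules. This step's barrier is 4.1 kcal/mol in the gas phase and 5.7 kcal/mol in a conductor-like polarizable continuum model of acetonitrile; the shift with the change of medium is +1.6 kcal/mol. Among the steps counted for the class, 341 in all, the shifts centre on a median of +2.1 kcal/mol, with eight of ten inside +1.3 kcal/mol to +3.1 kcal/mol; this step is one of the counted; it lies within that span. As for a further step of this class, its barrier in the gas phase plus 2.1 kcal/mol stands for the one in the conductor-like model of acetonitrile; the margin that goes with the estimate is 1.0 kcal/mol, the farthest that the span runs from its median; the margin takes up the spread of the shift: how near a continuum model comes to a real solvent is another matter. On the present step 4.1 kcal/mol plus 2.1 kcal/mol comes out at 6.2 kcal/mol, while the conductor-like model of acetonitrile gives 5.7 kcal/mol, and that leaves 0.5 kcal/mol, inside the margin; without the 2.1 kcal/mol of the rule the gap is 1.6 kcal/mol.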